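`C/[N+:3]([CH2-:8])=[CH:4]\C#N.FC(F)(F)[C:5]#[CH:7]`

The one position that varies is the group on C5. Eleven groups go there: trifluoromethyl, ethyl, cyclopropyl, methylthio, tert-butyl, bromo, chloro, cyano, methoxymethyl, trimethylsilyl and ethoxy. Everything else stays fixed. I write out one member to have it in front of me: `C/[N+:3]([CH2-:8])=[CH:4]\C#N.FC(F)(F)[C:5]#[CH:7]>>C[N:3]1[CH2:8][C:5](C(F)(F)F)=[CH:7][C@H:4]1C#N`.

One reactant is the same every time, `[CH2-:8]/[N+:3](C)=[CH:4]/C#N`. It has a methylene end at C8, then N3 with its methyl group, then C4 carrying hydrogen and a cyano group. The other reactant is a terminal alkyne, here `[CH:7]#[C:5]C(F)(F)F`, and in the ethoxy member `[CH:7]#[C:5]OCC`. C5 holds the varied group. C7 holds hydrogen.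

Now the bonds. C4-C7 forms. C8-C5 forms. Those are the two new bonds in every member. C7-C5 drops to a double bond, and N3-C4 drops to a single bond. The product is a five-membered ring with one nitrogen, here `C[N:3]1[CH2:8][C:5](C(F)(F)F)=[CH:7][C@H:4]1C#N`. C5 ends up in that ring, joined to C8 and C7, and the group stays on it. So the change sits directly on a reacting atom.

I sort the members by the atom bonded to C5. It is carbon in six: trifluoromethyl, ethyl, cyclopropyl, tert-butyl, cyano and methoxymethyl. It is sulfur in methylthio, oxygen in ethoxy and silicon in trimethylsilyl. It is a halogen in bromo and chloro. The cyano member carries one cyano group on C4 and another on C5.

Two questions now. How high is each barrier? What else changes from member to member along with it? I take them one at a time.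

What follows is electronic energy at ωB97M-V/def2-TZVP on geometries from B3LYP-D3(BJ)/def2-SVP in the gas phase wherever nothing else is named, with each barrier counted from the separated molecules. In the calculation, the lowest barriers in electronic energy above the separated molecules at ωB97M-V/def2-TZVP//B3LYP-D3(BJ)/def2-SVP in the gas phase in the series are about the same: -3.3 kcal/mol for the trifluoromethyl member and -2.4 kcal/mol for the cyano member. On the other side, the highest barriers in electronic energy above the separated molecules at ωB97M-V/def2-TZVP//B3LYP-D3(BJ)/def2-SVP in the gas phase in the series are about the same: 3.7 kcal/mol for the tert-butyl member, 3.7 kcal/mol for the ethyl member and 3.6 kcal/mol for the cyclopropyl member. I put the two halogen members next to each other: the barrier in electronic energy above the separated molecules at ωB97M-V/def2-TZVP//B3LYP-D3(BJ)/def2-SVP in the gas phase for the bromo member, 1.6 kcal/mol, and that for the chloro member, 2.4 kcal/mol, are about the same. Then I take silicon and oxygen: the barrier in electronic energy above the separated molecules at ωB97M-V/def2-TZVP//B3LYP-D3(BJ)/def2-SVP in the gas phase for the trimethylsilyl member, 0.3 kcal/mol, is lower than that for the ethoxy member, 2.1 kcal/mol. That leaves two members. I note a barrier of -0.9 kcal/mol in electronic energy above the separated molecules at ωB97M-V/def2-TZVP//B3LYP-D3(BJ)/def2-SVP in the gas phase for the methylthio member. I also note a barrier of 1.3 kcal/mol in electronic energy above the separated molecules at ωB97M-V/def2-TZVP//B3LYP-D3(BJ)/def2-SVP in the gas phase for the methoxymethyl member. The whole spread is a range of 7.0 kcal/mol between the lowest and the highest value of the barrier in electronic energy above the separated molecules at ωB97M-V/def2-TZVP//B3LYP-D3(BJ)/def2-SVP in the gas phase in the series.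

The first quantity to try is the energy of the whole step, from the separate reactants to the relaxed product. Set side by side, in rising order of the reaction energy in electronic energy between the separate, relaxed molecules of the two sides at ωB97M-V/def2-TZVP//B3LYP-D3(BJ)/def2-SVP in the gas phase: the ethoxy member, -88.8 kcal/mol; the chloro member, -84.3 kcal/mol, and the trifluoromethyl member, -83.9 kcal/mol, and the bromo member, -83.6 kcal/mol, about the same; the methoxymethyl member, -79.3 kcal/mol, and the cyano member, -79.0 kcal/mol, about the same; the methylthio member, -77.6 kcal/mol, and the cyclopropyl member, -77.5 kcal/mol, and the ethyl member, -77.5 kcal/mol, and the tert-butyl member, -77.5 kcal/mol, about the same; the trimethylsilyl member, -70.4 kcal/mol. Does the reaction energy go along with the barrier here?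

Among the eleven members, in twenty-four of the thirty-nine pairs that differ in both, the lower barrier in electronic energy above the separated molecules at ωB97M-V/def2-TZVP//B3LYP-D3(BJ)/def2-SVP in the gas phase goes with the lower reaction energy between the separate, relaxed molecules of the two sides, in the other fifteen with the higher: the two do not go one way together; in six further pairs the barrier differs though the reaction energy does not.

Now I move to the transition state itself. By bond order is meant the Wiberg bond order in the IAO basis, by charge the IAO charge, at B3LYP-D3(BJ)/def2-SVP. The transition state is early in all eleven members.

Which of the two new bonds has come further? C4-C7 and C8-C5 are about equally far along at the transition state of the trifluoromethyl member. C8-C5 and C4-C7 are about equally far along at the transition state of the ethyl member. For the cyano member I write both down. C4-C7 has covered 23% of the way to its product bond order at the transition state of the cyano member, and C8-C5 has covered 15% of the way to its product bond order.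

Next I pick one atom. C7 is the alkyne carbon that bears hydrogen, and the varied group stands on its neighbour. I go through its charge group by group. Among the carbon groups, I start with C7 with a charge of -0.17 e at the transition state of the trifluoromethyl member, C7 with a charge of -0.16 e at the transition state of the cyano member and C7 with a charge of -0.24 e at the transition state of the methoxymethyl member. The other three carbon groups give C7 with a charge of -0.26 e at the transition state of the cyclopropyl member, C7 with a charge of -0.26 e at the transition state of the ethyl member and C7 with a charge of -0.25 e at the transition state of the tert-butyl member. With sulfur, oxygen and silicon on C5, I read C7 with a charge of -0.26 e at the transition state of the methylthio member, C7 with a charge of -0.35 e at the transition state of the ethoxy member and C7 with a charge of -0.20 e at the transition state of the trimethylsilyl member. With the halogens, I read C7 with a charge of -0.23 e at the transition state of the bromo member and C7 with a charge of -0.25 e at the transition state of the chloro member. Does that charge on C7 go along with the barrier?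

Among the eleven members, in twenty-seven of the thirty-two pairs that differ in both, the lower barrier in electronic energy above the separated molecules at ωB97M-V/def2-TZVP//B3LYP-D3(BJ)/def2-SVP in the gas phase goes with the less negative charge on C7 at the transition state, in the other five with the more negative; in thirteen further pairs the barrier differs though that charge does not.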